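`N/[C:4](O)=[C:8](/N)[CH2:3][C:1](=O)O`

Student: If a paper quotes a barrier for this carbon shift, how far does the number depend on the level named beside it?

Tutor: Begin with the ring of atoms in which the bonds change. At the saddle point the reacting atoms C1, C3, C8 and C4 form a ring of four atoms. Read the reactant `N/[C:4](O)=[C:8](/N)[CH2:3][C:1](=O)O` to see where they stand. C1 is the carbon of the carboxylic acid group, and it hangs on the methylene carbon C3. C3 is joined to C8, which bears an amino group. C8 is doubly bonded to C4, which bears an amino group and a hydroxyl group. In the product `N[C:4](O)([C:1](=O)O)[C:8](N)=[CH2:3]` the acid group has moved across. C3-C1 breaks and C1-C4 forms. C3-C8 rises to a double bond, and C4-C8 drops to a single bond. C3 ends as a terminal methylene carbon, and C4 ends with four single bonds. The acid group thus passes from one end of a chain of three carbons to the other end.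

Now to your question. The saddle point and the minima on both sides of it were optimised once, and every other level is a single point on those structures. We need a convention for the energies: the level is B3LYP-D3(BJ)/def2-SVP in the gas phase and the energies are given in electronic energy, unless something else is named; a barrier is counted from the minimum at the reactant end of the path. How high is the climb for the acid group, and what does each level make of it? The calculations answer level by level: with the saddle point and the minima on both sides kept as optimised at B3LYP-D3(BJ)/def2-SVP, the barrier in electronic energy above the minimum at the reactant end of the path in the gas phase comes to 58.1 kcal/mol at B3LYP-D3(BJ)/def2-SVP, 58.5 kcal/mol at B3LYP/def2-SVP and 57.5 kcal/mol at M06-2X/def2-TZVP.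

What does the step cost or return between its two ends? For the geometry's own level the result is a 2.2 kcal/mol reaction energy in electronic energy between the minima at the two ends of the path at B3LYP-D3(BJ)/def2-SVP in the gas phase. Leaving out the dispersion term yields a 3.0 kcal/mol reaction energy in electronic energy between the minima at the two ends of the path at B3LYP/def2-SVP//B3LYP-D3(BJ)/def2-SVP in the gas phase. The third level comes to a 2.5 kcal/mol reaction energy in electronic energy between the minima at the two ends of the path at M06-2X/def2-TZVP//B3LYP-D3(BJ)/def2-SVP in the gas phase.

That leaves the shifts of the barrier against the geometry's own level, taken in the same order. For the second level, going from B3LYP-D3(BJ)/def2-SVP to B3LYP/def2-SVP//B3LYP-D3(BJ)/def2-SVP, in electronic energy in the gas phase, moves the barrier, counted from the minimum at the reactant end of the path, by 0.5 kcal/mol, which counts as about the same. For the third level, going from B3LYP-D3(BJ)/def2-SVP to M06-2X/def2-TZVP//B3LYP-D3(BJ)/def2-SVP, in electronic energy in the gas phase, moves the barrier, counted from the minimum at the reactant end of the path, by 0.6 kcal/mol, which counts as about the same.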